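Which bonds change in the step `COC(OC)[C:3](=[O:2])/[CH:4]=[C:9](/C)[O:8][C:5](C)=O>>COC(OC)/[C:3]([O:2][C:5](C)=O)=[CH:4]/[C:9](C)=[O:8]`, and how high is its barrier?

O2-C5 has to be made and O8-C5 has to be broken, and no other bond forms or breaks. In the reactant, C5 is the carbonyl carbon of an acetyl group and stands on O8. O8 is bonded to C9, which also carries a methyl group and is joined by a double bond to C4. C4 bears one hydrogen and is joined by a single bond to C3. C3 is a ketone carbon: it has the double bond to O2 and carries the dimethoxymethyl group. The five atoms O2, C3, C4, C9 and O8 therefore form an open chain, with the acetyl group on one end of it. The double bond between C4 and C9 is drawn with C3 and O8 on one side, so both ends of the chain lie on that side. In the product the acetyl group stands on O2, the other end of the chain. Every bond along the chain changes its order: C3-C4 rises to a double bond, C9-O8 rises to a double bond, O2-C3 drops to a single bond, and C4-C9 drops to a single bond. A ketone at C3 and an enol ester at C9 thus become an enol ester at C3 and a ketone at C9, and `COC(OC)/C(=C/C(C)=O)OC(C)=O` holds the two functions with their places exchanged. No hydrogen changes its place, nothing leaves the molecule, and neither structure carries a formal charge. The remaining question is how high the saddle point between these two structures lies.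

Each number in a solvent rests on single points at the gas-phase geometries, in electronic energy at B3LYP-D3(BJ)/def2-SVP, and is set against the gas phase; the barrier is counted from the minimum at the reactant end of the path; up to 0.5 kcal/mol counts as about the same. For this step the calculation gives a barrier of 12.3 kcal/mol in the gas phase. The conductor-like model leaves the barrier unchanged to the tenth of a kcal/mol in acetonitrile and leaves it unchanged to the tenth of a kcal/mol in toluene: both count as about the same as in the gas phase. SMD lowers the barrier by 0.4 kcal/mol in acetonitrile and lowers it by 0.4 kcal/mol in toluene: both count as about the same as in the gas phase. No bond of the dimethoxymethyl group on C3 or of the methyl group on C9 changes in this step. Which of the two continuum models is used, the conductor-like one or SMD, moves the barrier by no more than 0.5 kcal/mol for either solvent. The charges are IAO charges. The labelled atoms are O2, C3, C4 and C9 of the chain, O8 at its other end and the acetyl carbon C5; at them O2-C5 forms, O8-C5 breaks, C3-C4 and C9-O8 rise to double bonds, and O2-C3 and C4-C9 drop to single bonds. At the transition state the labelled atoms bear 0.11 e more charge, signs aside, than at the reactant end of the path. Of every 100 steps computed alike whose labelled atoms bear over 0.10 e more charge, signs aside, at the transition state, acetonitrile in the conductor-like model lowers the barrier in 62, leaves it about the same in 21 and raises it in 17: this step is one of the 21 with about the same barrier; in SMD acetonitrile leaves this step's barrier about the same.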